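The methoxycarbonyl member `COC(=O)[C:5]1=[C:2](C)[CH2:8][S:7](=O)(=O)[CH2:4]1` and the acetyl member `CC(=O)[C:5]1=[C:2](C)[CH2:8][S:7](=O)(=O)[CH2:4]1` are five-membered rings that hold one sulfur atom with two oxygens on it. In each ring, S7 is joined to the methylene carbons C4 and C8, and a double bond links C5 to C2, which carries a methyl group. The one difference is the group on C5: methoxycarbonyl in one member, acetyl in the other. C4-S7 and C8-S7 break in the reaction, C8-C2 and C5-C4 rise to double bonds, and C2-C5 drops to a single bond. The products are sulfur dioxide and a diene, `[CH2:8]=[C:2](C)[C:5](=[CH2:4])C(=O)OC` or `[CH2:8]=[C:2](C)[C:5](=[CH2:4])C(C)=O`. The varied group stands on a reacting atom, C5. That atom is bonded to C4, the carbon that loses S7, whereas C8 is attached to C2.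

The forecaster reasoned that the acetyl group should be the stronger acceptor, because the ester oxygen would donate back into its own carbonyl. A stronger acceptor should stabilise the electron density spreading from the developing diene into the carbonyl, and this should favour the acetyl member slightly. The forecaster assumed that the reactant would already have the same conjugation, so that only part of the difference between the groups should reach the barrier. The two barriers were expected to come out about the same, with a small gap in favour of the acetyl member. The level is ωB97M-V/def2-TZVP//B3LYP-D3(BJ)/def2-SVP in the gas phase and the energies are given in electronic energy, unless something else is named; a barrier is counted from the reactant at its lowest located minimum. The blind forecast that the two barriers would come out about the same does not hold: the barrier in electronic energy above the reactant at its lowest located minimum at ωB97M-V/def2-TZVP//B3LYP-D3(BJ)/def2-SVP in the gas phase for the acetyl member, 34.8 kcal/mol, is lower than that for the methoxycarbonyl member, 36.1 kcal/mol. As to the size of the gap, the blind forecast of 0.4 kcal/mol for the gap between the two barriers in electronic energy above the reactant at its lowest located minimum at ωB97M-V/def2-TZVP//B3LYP-D3(BJ)/def2-SVP in the gas phase came out 0.9 kcal/mol too small. In the calculation, the barrier in electronic energy above the reactant at its lowest located minimum at ωB97M-V/def2-TZVP//B3LYP-D3(BJ)/def2-SVP in the gas phase of the acetyl member lies 1.3 kcal/mol below that of the methoxycarbonyl member. For comparison, the barrier in electronic energy above the reactant at its lowest located minimum at B3LYP-D3(BJ)/def2-SVP in the gas phase for the methoxycarbonyl member, 22.4 kcal/mol, is higher than that for the acetyl member, 21.1 kcal/mol.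

Now the transition states, where by bond order is meant the Wiberg bond order in the IAO basis, at B3LYP-D3(BJ)/def2-SVP. The breaking bond at the carbon beside C5 is C4-S7. The share of its change in bond order that C4-S7 has made at the transition state of the acetyl member, 49%, is smaller than that at the transition state of the methoxycarbonyl member, 59%. At the other breaking bond, C8-S7, the share of its change in bond order that C8-S7 has made at the transition state of the methoxycarbonyl member, 57%, is smaller than that at the transition state of the acetyl member, 63%. C4-S7 and C8-S7 are about equally far along at the transition state of the methoxycarbonyl member. Over both breaking bonds, the mean share of their change in bond order that the two breaking bonds have made at the transition state of the methoxycarbonyl member, 58%, and that at the transition state of the acetyl member, 56%, are about the same. The evenness of the bond changes has its own measure: the synchronicity at the transition state of the acetyl member, 0.88, is smaller than that at the transition state of the methoxycarbonyl member, 0.98. As for the place on the path, the transition state is central in both members. The step ends at the separate diene and sulfur dioxide, where the reaction energy in electronic energy between the separate, relaxed molecules of the two sides at ωB97M-V/def2-TZVP//B3LYP-D3(BJ)/def2-SVP in the gas phase for the methoxycarbonyl member, 21.9 kcal/mol, is higher than that for the acetyl member, 19.7 kcal/mol. Does the share of its change in bond order that C4-S7 has made go along with the barrier? In this pair the lower barrier in electronic energy above the reactant at its lowest located minimum at ωB97M-V/def2-TZVP//B3LYP-D3(BJ)/def2-SVP in the gas phase goes with the smaller share of its change in bond order that C4-S7 has made at the transition state.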